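One bond to make and one to break, in this reaction: `C/[N:8]=[C:1](\O)[CH:2](O)[C:5]#N>>C[N:8]([C:5]#N)/[C:1](O)=[CH:2]/O`. N8-C5 forms and C2-C5 breaks. What is called its class here: steps of two public data sets, computed anew, whose bonds form, break and change in order between the same elements and in the same pattern as this one's.

The reactant is a small open-chain molecule built on the two neighbouring carbons C1 and C2. C1 is double-bonded to N8 and also bears a hydroxyl group. N8 carries a methyl group, and as drawn that methyl stands on the same side of the carbon-nitrogen double bond as the hydroxyl on C1. C2 is a saturated carbon with four different partners: C1, a hydroxyl group, one hydrogen and C5. C5 is the carbon of a cyano group, triple-bonded to its nitrogen, and that triple bond stands in both structures as drawn.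

The cyano group leaves C2 and arrives on N8, the nitrogen at the other side of C1, and its carbon C5 is the atom that changes partners. In the same step C2-C1 rises to a double bond and C1-N8 drops to a single bond. No hydrogen changes its place, and each hydroxyl group stays on the carbon that held it. At the saddle point the reacting atoms N8, C1, C2 and C5 form a ring of four atoms.

The product has a new carbon-carbon double bond with a hydroxyl group on each end, and the hydroxyl on C2 stands across that double bond from N8. N8 now bears three single-bonded partners: the methyl group, C1 and the cyano carbon C5.

The geometries come from B3LYP-D3(BJ)/def2-SVP; the barriers, electronic energies in the gas phase, count from the minimum at the reactant end of the path. 62.7 kcal/mol at M06-2X/def2-TZVP, 62.6 kcal/mol at ωB97M-V/def2-TZVP: this step's barrier moves by -0.1 kcal/mol between the two. The 282 steps of its class computed alike show -0.1 kcal/mol in the median for that change, eight of ten between -0.8 kcal/mol and +1.0 kcal/mol: this step lies inside that span. The class's median move, -0.1 kcal/mol, is small: what counts on a next step of this class computed alike is the allowance: the barrier at M06-2X/def2-TZVP with the median added came within 1.1 kcal/mol of the barrier at ωB97M-V/def2-TZVP in eight of ten or more of these steps. For this step too the sum came within the allowance: 62.6 kcal/mol, 0.0 kcal/mol from its barrier at ωB97M-V/def2-TZVP; without the median added the miss is 0.1 kcal/mol; this step is one of the 282 steps counted.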